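Student: What am I looking at in `Cl/[CH:9]=[CH:4]/[CH:2]=[CH2:1].COC(=O)[C:7](Cl)=[CH2:5]>>COC(=O)[C@@:7]1(Cl)[CH2:1][CH:2]=[CH:4][C@H:9](Cl)[CH2:5]1`?

Tutor: Read the groups off the drawing. The diene `[CH2:1]=[CH:2]/[CH:4]=[CH:9]/Cl` carries a chlorine on its end carbon C9, and its other end, C1, is a methylene. The dienophile `[CH2:5]=[C:7](Cl)C(=O)OC` carries a chlorine and a methyl ester group on C7, and the other carbon of its double bond, C5, is a methylene. The step drawn here, read from left to right, is a Diels-Alder reaction.

The left side holds two open-chain molecules. The diene is a chain of four carbons, C9, C4, C2 and C1, with the double bonds C4-C9 and C1-C2 flanking the single bond C2-C4, and the dienophile has the double bond C7-C5. The right side holds one molecule, `COC(=O)[C@@:7]1(Cl)[CH2:1][CH:2]=[CH:4][C@H:9](Cl)[CH2:5]1`, a cyclohexene whose six ring carbons run C7, C1, C2, C4, C9, C5. Two new bonds join the partners: C1-C7 forms and C9-C5 forms. C1-C2 drops to a single bond, C4-C9 drops to a single bond, and C7-C5 drops to a single bond. C2-C4 rises to a double bond. C7 and C9 are stereocentres in the product as drawn.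

Both levels are run on one set of geometries, from B3LYP-D3(BJ)/def2-SVP; by reaction energy is meant the difference between the separate, relaxed molecules of the two sides; electronic energies in the gas phase are used throughout. This step's reaction energy is -38.6 kcal/mol at B3LYP/def2-SVP and -48.7 kcal/mol at B3LYP-D3(BJ)/def2-SVP, a shift of -10.1 kcal/mol. In this class, with 4,069 steps counted, the shift has a median of -9.3 kcal/mol, eight of ten from -11.3 kcal/mol to -7.7 kcal/mol; this step, one of those counted, lies inside that span. For a further step of this class, the class's rule gives its reaction energy at B3LYP-D3(BJ)/def2-SVP as the one at B3LYP/def2-SVP less 9.3 kcal/mol, with a margin of 2.0 kcal/mol, that span's farthest reach from its median; the margin tells how well the one level can stand in for the other in this class, not how accurate either is. This step by the rule: -38.6 kcal/mol less 9.3 kcal/mol comes to -47.9 kcal/mol; the value computed at B3LYP-D3(BJ)/def2-SVP is -48.7 kcal/mol, a gap of 0.8 kcal/mol, inside the margin.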